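In `CC(C)C[CH2:7][NH2:6]` the reacting carbon C7 carries the amino nitrogen N6, the two hydrogens H7a and H7b, and a methylene group that leads on to the isopropyl end of the chain. N6 keeps both of its own hydrogens throughout. With labels the step is `CC(C)C[CH2:7][NH2:6]>>CC(C)C[C-:7]=[NH2+:6].[H][H]`.

Which bonds must change? Both hydrogens leave the same carbon: C7-H7a breaks, C7-H7b breaks, and the new bond H7a-H7b forms, so that `[H][H]` departs. What remains is `CC(C)C[C-:7]=[NH2+:6]`, drawn with a negative formal charge on C7 and a positive one on N6. Between these two atoms the drawing changes as well: C7-N6 rises to a double bond.

What shape does the saddle point have? C7, H7a and H7b form a three-membered ring there, and the bond C7-N6 lies outside it.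

How high is the climb for pulling two hydrogens off one carbon? An energy needs its convention stated beforehand: the level is B3LYP-D3(BJ)/def2-SVP in the gas phase and the energies are given in electronic energy, unless something else is named; a barrier is counted from the minimum at the reactant end of the path. The geometry's own level yields a barrier in electronic energy above the minimum at the reactant end of the path at B3LYP-D3(BJ)/def2-SVP in the gas phase that comes to 77.7 kcal/mol. Where does the far end of the path lie? The products' minimum corresponds to a 59.6 kcal/mol reaction energy in electronic energy between the minima at the two ends of the path at B3LYP-D3(BJ)/def2-SVP in the gas phase.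

What do single points on these optimised geometries return at the level that carries the same name apart from the dispersion term? The calculation finds a barrier in electronic energy above the minimum at the reactant end of the path at B3LYP/def2-SVP//B3LYP-D3(BJ)/def2-SVP in the gas phase that comes to 78.1 kcal/mol. For the two ends of the path it returns a 58.4 kcal/mol reaction energy in electronic energy between the minima at the two ends of the path at B3LYP/def2-SVP//B3LYP-D3(BJ)/def2-SVP in the gas phase. As for the shift, set against B3LYP-D3(BJ)/def2-SVP, B3LYP/def2-SVP//B3LYP-D3(BJ)/def2-SVP moves the barrier, counted from the minimum at the reactant end of the path, by 0.4 kcal/mol, which counts as about the same, both in electronic energy in the gas phase.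

And what comes from the remaining level, whose name differs in both parts? Here the step has a barrier in electronic energy above the minimum at the reactant end of the path at ωB97M-V/def2-TZVP//B3LYP-D3(BJ)/def2-SVP in the gas phase that comes to 83.8 kcal/mol. The two minima are separated by a 59.0 kcal/mol reaction energy in electronic energy between the minima at the two ends of the path at ωB97M-V/def2-TZVP//B3LYP-D3(BJ)/def2-SVP in the gas phase. Set against B3LYP-D3(BJ)/def2-SVP, ωB97M-V/def2-TZVP//B3LYP-D3(BJ)/def2-SVP raises the barrier, counted from the minimum at the reactant end of the path, by 6.1 kcal/mol, both in electronic energy in the gas phase.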